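The groups at the reacting atoms can be read directly off the drawn reaction `Fc1ccc([N:8]=[N+:3]=[N-:2])cc1.COC[CH:9]=[CH2:4]>>COC[C@H:9]1[N:2]=[N:3][N:8](c2ccc(F)cc2)[CH2:4]1`. On the left stands para-fluorophenyl azide, a chain of three nitrogens, N8, N3 and N2. N8 carries the aromatic ring, with the fluorine para to it; N3 bears a formal positive charge; and N2, the terminal nitrogen, bears a formal negative charge and has no substituent. The partner is allyl methyl ether, whose carbon-carbon double bond joins C4 and C9. C4 is a methylene end with two hydrogens and no other group. Neither alkene carbon is bonded directly to a heteroatom. C9 carries one hydrogen and a methoxymethyl group: a methylene links C9 to the ether oxygen, and that oxygen carries a methyl group. The step drawn here, read from left to right, is a 1,3-dipolar cycloaddition of an azide to an alkene.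

Two new bonds turn the two molecules into one. N8-C4 forms between the nitrogen bearing the aromatic ring and the methylene end, and N2-C9 forms between the terminal nitrogen and the alkene carbon bearing the side chain. C4-C9 drops to a single bond, and N8-N3 drops to a single bond. N2-N3 is drawn as a double bond on both sides of the arrow. No bond of either reactant breaks in the drawing. The formal charges on N3 and N2 are absent from the product, which is drawn neutral at every atom. That product is a five-membered ring of C9, N2, N3, N8 and C4. In it, N8 has three single bonds, to the aromatic ring, to N3 and to C4, while N2 has a single bond to C9 and a double bond to N3. C9 has four different neighbours, namely hydrogen, N2, C4 and the methylene of the side chain, and it is drawn as a stereocentre of one configuration. The para-fluorophenyl group stands on N8 and the methoxymethyl group on C9, and these two ring atoms are linked through C4.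

A bond's progress is the share made of its change in Wiberg bond order from end to end of the path; the energies, electronic, in the gas phase, at B3LYP-D3(BJ)/def2-SVP, count from the complex of the two partners. The step has a barrier of 19.1 kcal/mol and a reaction energy of -23.3 kcal/mol. At the saddle point N8-C4 measures 2.15 Å (bond order 0.33) and N2-C9 measures 2.13 Å (bond order 0.36). 35%: so far, on the mean, the two forming bonds have come at the saddle point; over 434 steps of the class, computed alike, the median is 35%, and the middle eight tenths run from 26% to 39%: this step lies inside that span. Halved at the median of their reaction energies, -21.0 kcal/mol, these steps show a median of 34% at the saddle points of the more downhill half and of 37% in the other half: in this class the bonds have come less far at the saddle points of the more downhill steps; this step is of the more downhill half. Three classes, computed alike and ordered by their median reaction energies, each with that median and, behind it, the median of how far the bonds have come at its saddle points: a 1,3-dipolar cycloaddition of a nitrile ylide to an alkyne, 46 steps: -91.5 kcal/mol, 16%; this step's class, 434 steps: -21.0 kcal/mol, 35%; an electrocyclic ring opening of a cyclobutenone to a vinylketene, 632 steps: -1.5 kcal/mol, 59%. In this step's class the bonds have come within 9 points of the class's median in eight of ten or more of the steps: so much to allow for on a next step of the class; less far the more downhill that next step is.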